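I begin with what the forecaster had in hand. It could see the structures and the bonds that change. It knew the level, the medium and the question. It could see no number of the calculation.

The step is this: `c1cn([C@H]2[C@H:2](F)[C@@H:5]([O:8][C:7](C)=[O:9])[C@](C3CC3)(O2)CO)c(=O)nc1N>>[OH:9][C:7](=[O:8])C.[C@@H]1([C:2](=[CH:5][C@](C2CC2)(O1)CO)F)n1ccc(nc1=O)N`.

The reaction is a loss of acetic acid from an acetate.

I read the drawing first. O8 joins the acetate carbon C7 to C5, and O9 is the carbonyl oxygen on C7. C2 is bonded to C5, and it bears the fluorine and H2. The ring of the reactant has five atoms. O9-H2 forms. O8-C5 breaks. C2-H2 breaks. C5-C2 rises to a double bond. C7-O8 turns into a double bond, and C7-O9 falls to a single bond. I commit to that reading and turn to the forecast.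

The forecaster pictured a transition state with ion-pair character and positive charge on C5. It expected the neighbours of C5 to support that charge poorly. The fluorine on C2 and the ring oxygen should both withdraw electrons and so raise the barrier. The greater acidity of H2 should offset that only in part. The forecaster reasoned that a purely electronic barrier would get no zero-point relief and would come out somewhat higher.

Two lengths came from the same picture. The forecaster reasoned that a poorly stabilised carbon would demand late heterolysis. That should leave O8-C5 heavily stretched at the saddle point. The forecaster expected H2 to be shared about evenly between C2 and O9. The fluorine should help C2 release it, and the basic acetate-like oxygen should pull on it.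

Now I go to the calculation. Energies are gas-phase electronic energy, counted from the minimum on the reactant side. The source of the energies and structures is the neural network potential OrbMol v2. The potential stands in for ωB97M-V in def2-TZVPD. Each electronic energy includes a correction from a small network taught on similar steps at the potential's target DFT level.

I take the energy of the two sides first. The calculation yields a 4.7 kcal/mol reaction energy from the first minimum to the last, with the products still together as one complex. For the climb I have a barrier of 51.4 kcal/mol. The blind guess of 54.0 kcal/mol for the barrier turned out 2.6 kcal/mol too high. A single starting conformer underlies the barrier.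

Next I look at the bonds around the acetate. Bond orders are Wiberg values, from GFN2-xTB. The acetate carbon shows a bond order of 1.38 for C7-O9 at the saddle point and a bond order of 1.46 for C7-O8. In the ring I note a bond order of 1.31 for C5-C2. For the new bond to the hydrogen I note a bond order of 0.57 for O9-H2, beside O9-H2 measuring 1.12 Å in the transition state. The product has O9-H2 of length 0.98 Å at the path's end.

Now the bond that breaks at the acetate oxygen. The computed structure carries a bond order of 0.45 for O8-C5 in the transition state. The optimised geometries have an O8-C5 distance of 1.42 Å at the reactant end and O8-C5 measuring 1.85 Å at the saddle point. The forecast of 2.15 Å for O8-C5 came out 0.30 Å too long.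

One bond remains. The saddle point carries a bond order of 0.27 for C2-H2. Side by side, the two geometries show C2-H2 measuring 1.08 Å at the reactant end and C2-H2 measuring 1.53 Å at the transition state. The forecast of 1.32 Å for C2-H2 came out 0.21 Å too short. The electronic energies hold no zero-point energy, while a hydrogen moves in this step. A hydrogen bond that is not drawn joins the former H2 to a carbonyl oxygen at the end.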